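`C[C:5](C(F)(F)F)=[CH2:4].Fc1c(F)c(F)c([C:9](=[O:1])[O:6][OH:7])c(F)c1F`

What sits on and next to the reacting atoms? In the alkene, C5 carries a methyl group and a trifluoromethyl group, and C4 is a methylene end with two hydrogens. In the peroxy acid, C9 bears the carbonyl oxygen O1 and O6, O6 is bonded to O7, and O7 bears H7. C9 is also attached to a pentafluorophenyl ring.

Which atoms change partners? Written with its labels, the reaction is `C[C:5](C(F)(F)F)=[CH2:4].Fc1c(F)c(F)c([C:9](=[O:1])[O:6][OH:7])c(F)c1F>>C[C@@:5]1(C(F)(F)F)[CH2:4][O:7]1.Fc1c(F)c(F)c([C:9]([OH:1])=[O:6])c(F)c1F`.

What becomes of O7? In the products O7 stands on both C4 and C5, and the former H7 stands on O1. O7 therefore parts from both of its neighbours in the peroxy acid: O7-O6 breaks and O7-H7 breaks. C4-O7 forms and C5-O7 forms, and C4-C5 drops to a single bond. The product `C[C@@:5]1(C(F)(F)F)[CH2:4][O:7]1` is an epoxide, a three-membered ring of two carbons and one oxygen. C5 now bears four different groups: the methyl group, the trifluoromethyl group, C4 and O7.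

What becomes of the peroxy acid? H7-O1 forms, C9-O1 drops to a single bond, and O6-C9 rises to a double bond. The carbonyl oxygen of the reactant is thus the hydroxyl oxygen of `[O:6]=[C:9]([OH:1])c1c(F)c(F)c(F)c(F)c1F`, and O6 is its new carbonyl oxygen. No bond of the pentafluorophenyl ring, the methyl group or the trifluoromethyl group stands among those that change.

How many events does this make? Three bonds form and two break, and all of these changes belong to the same step, with one saddle point between the two reactants and the two products.

How high is the barrier to this transfer of O7?

No structure was relaxed in a solvent: each number there rests on single points at the gas-phase geometries and is set against the gas phase; energies are electronic, at B3LYP-D3(BJ)/def2-SVP, the barrier counted from the complex of the two partners; 0.5 kcal/mol or less counts as about the same.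

For this step the calculation gives a barrier of 21.7 kcal/mol in the gas phase.

In acetonitrile the conductor-like model lowers the barrier by 3.5 kcal/mol and SMD lowers it by 3.3 kcal/mol.

In toluene the conductor-like model lowers the barrier by 1.9 kcal/mol and SMD lowers it by 1.6 kcal/mol.

In the conductor-like model the barrier comes out 1.6 kcal/mol lower in acetonitrile than in toluene.

The charges are IAO charges.

The named atoms are, as drawn, C4 and C5 of the alkene and O1, O6, O7, C9 and H7 of the peroxy acid; at them C4-O7, C5-O7 and H7-O1 form, O7-H7 and O7-O6 break, C4-C5 and C9-O1 drop to single bonds, and O6-C9 rises to a double bond.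

At the transition state the named atoms bear 0.21 e more charge, signs aside, than at the reactant end of the path.

In every 100 steps computed alike whose named atoms bear over 0.10 e more charge, signs aside, at the transition state, acetonitrile in the conductor-like model lowers the barrier in 62, raises it in 17 and leaves it about the same in 21: this step belongs to the 62 with the lower barrier; in SMD acetonitrile lowers this step's barrier.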